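`CC(=O)OC[CH2:3][S:7][S@:6](C(C)(C)C)=[O:9]`

Take H3-O9, H3-C3 and S7-S6, the bonds to be made and broken, and find them in this reaction: `CC(=O)OC[CH2:3][S:7][S@:6](C(C)(C)C)=[O:9]>>CC(=O)OC[CH:3]=[S:7].CC(C)(C)[S:6][OH:9]`. The step drawn here, read from left to right, is a syn elimination of a thiosulfinate over five centres, giving a thiocarbonyl compound and a sulfenic acid. What do you have on the left? One molecule, a thiosulfinate: an acetate ester whose alkoxy oxygen leads through a methylene carbon to C3, with S7 on C3. S7 is bonded to S6, and S6 bears O9 and a tert-butyl group. What stands on the right? Two molecules: `CC(=O)OC[CH:3]=[S:7]`, a thioaldehyde with the acetoxymethyl group on C3, and `CC(C)(C)[S:6][OH:9]`, the sulfenic acid with the tert-butyl group on S6. Which bond is new? H3-O9 is the one new bond: H3 passes from C3 to O9, and O9 becomes the hydroxyl oxygen on S6. And which bonds are gone? H3-C3 breaks, and S7-S6 breaks, which leaves two separate molecules. C3-S7 rises to a double bond, and S6-O9 drops to a single bond. What else sits at the reacting atoms? You will find a further hydrogen on C3, which is the aldehyde-type hydrogen of the product. S6 is a stereocentre in the reactant, and it is none in the sulfenic acid. The energies are electronic, in the gas phase; both levels are run on one set of geometries, from B3LYP-D3(BJ)/def2-SVP; each reaction energy is taken between the separate, relaxed molecules of the two sides. From B3LYP-D3(BJ)/def2-SVP to B3LYP-D3(BJ)/def2-TZVP this step's reaction energy goes from 23.1 kcal/mol to 27.4 kcal/mol; the shift is +4.3 kcal/mol. In this class, with 96 steps counted, shifts run from +5.5 kcal/mol to +8.2 kcal/mol in eight cases of ten, with a median of +7.0 kcal/mol; this step, one of those counted, lies under that span. Given a further step of the class, the class's rule gives that step's reaction energy at B3LYP-D3(BJ)/def2-TZVP as the one at B3LYP-D3(BJ)/def2-SVP plus 7.0 kcal/mol, usually to within 1.5 kcal/mol, that span's farthest reach from its median; the margin is on the shift between the two levels alone, not on how accurate either level is. For this step the rule yields 23.1 kcal/mol plus 7.0 kcal/mol, that is 30.1 kcal/mol; the calculation at B3LYP-D3(BJ)/def2-TZVP has 27.4 kcal/mol, 2.7 kcal/mol away, outside the margin; without the median shift the two values lie 4.3 kcal/mol apart.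

How often such an estimate holds was counted on some computed cases of the class; for further cases it may hold less often.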